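`CC[C@@H:2](N)[C:1]#[N:7]`

The reacting carbon C2 carries an amino group, an ethyl group, one hydrogen and a cyano group, and the reaction is drawn as `CC[C@@H:2](N)[C:1]#[N:7]>>CC[C@@H:2](N)[N+:7]#[C-:1]`. In this step a carbon-nitrogen bond forms and a carbon-carbon bond breaks; the steps of its class, steps that start from one molecule, taken from two public data sets and computed anew, all share this pattern of bonds between the same elements. Of a structure only the changing bonds, and which of them have an atom in common, decide on membership; 10 non-hydrogen atoms is the largest member's size. The reactant `CC[C@@H:2](N)[C:1]#[N:7]` is an open-chain nitrile, with the amino group on the carbon next to the cyano group. The chain ends at C1, the nitrile carbon, which is joined to C2 by a single bond and to N7 by a triple bond. N7 is terminal, with C1 as its one neighbour, and neither C1 nor N7 bears a formal charge. C2 is a stereocentre, and the ethyl group is attached to it through a methylene carbon. Both changing bonds have C2 in common: C2-C1 breaks and C2-N7 forms. The two-atom unit of C1 and N7 is therefore bound to C2 through its other end. The product `[C-:1]#[N+:7][C@H:2](N)CC` is an isocyanide: C2 now bears N7, which carries a formal positive charge, and C1, now the terminal atom, carries a formal negative charge. Barriers from the minimum at the reactant end of the path, in electronic energy, in the gas phase, on geometries optimised at B3LYP-D3(BJ)/def2-SVP. -1.7 kcal/mol: by so much this step's barrier moves from M06-2X/def2-TZVP, 49.3 kcal/mol, to ωB97M-V/def2-TZVP, 47.6 kcal/mol. That move has a median of -0.6 kcal/mol in its class (297 steps computed alike) and runs from -1.4 kcal/mol to +2.3 kcal/mol in eight of ten: this step lies under the lower end of that span. The class moves by -0.6 kcal/mol in the median, by less than its allowance; on a single step the median may help or not; what carries over to a next step computed alike is the barrier at M06-2X/def2-TZVP plus the class's median, with an allowance of 2.9 kcal/mol, as an estimate of the barrier at ωB97M-V/def2-TZVP: it held in eight of ten or more of these steps. Left as it stands, this step's 49.3 kcal/mol at M06-2X/def2-TZVP lies 1.7 kcal/mol from its barrier at ωB97M-V/def2-TZVP; the class's median added gives a sum of 48.7 kcal/mol, 1.1 kcal/mol away: within the allowance; that allowance is the span's longer side from the median: a step can lie beyond the end nearer the median and within the allowance. This step belongs to the 297 steps counted.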